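`N#C[C:2]([CH:9]=[CH2:1])=[CH2:5].C1CC1[CH:3]=[O:6]`

How far apart do the two ways of stating this step's reaction energy lie, and what gap can I allow for a further step?

Here is the drawing, with a cyano group on C2 and a cyclopropyl group on C3: `N#C[C:2]([CH:9]=[CH2:1])=[CH2:5].C1CC1[CH:3]=[O:6]>>N#C[C:2]1=[CH:9][CH2:1][O:6][C@H:3](C2CC2)[CH2:5]1`.

As drawn, from left to right, this step is a hetero-Diels-Alder reaction of a diene with a heterodienophile.

On the left stand two molecules. The first is a conjugated diene whose carbon chain runs C5, C2, C9, C1, with a methylene end at C5 and another at C1. The second is an aldehyde: C3 is doubly bonded to O6 and carries one hydrogen beside its cyclopropyl group. On the right stands one molecule, a six-membered ring of C5, C3, O6, C1, C9 and C2 with one oxygen atom in it. Two bonds form, C5-C3 and C1-O6, and each joins a methylene end of the diene to an atom of the aldehyde's carbonyl group. No pair of atoms loses its bond outright: C3-O6 drops to a single bond, as do C5-C2 and C9-C1, and C2-C9 rises to a double bond. C3 is a stereocentre in the product, drawn with one configuration.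

A reaction energy here is the product side's energy less the reactant side's, taken between the separate, relaxed molecules of the two sides; in this class two molecules become one; the geometries, the harmonic frequencies and the energies all come from one level, B3LYP-D3(BJ)/def2-SVP in the gas phase; 298.15 K, every species an ideal gas at 1 atm.

A correction of +18.5 kcal/mol leads from this step's reaction energy of -25.2 kcal/mol in electronic energy to -6.7 kcal/mol in free energy.

Two molecules end as one, so free motion has turned into vibration: the entropy term alone comes to +14.8 kcal/mol; the rest of the correction, +3.7 kcal/mol, is zero-point energy and thermal enthalpy.

Taking every class together, over 22,021 computed steps in which two molecules become one, none larger than 28 non-hydrogen atoms, the correction has a median of +18.1 kcal/mol, and four in five lie between +16.1 kcal/mol and +19.7 kcal/mol; where no class is known, add 18.1 kcal/mol to the electronic reaction energy and keep a margin of 2.0 kcal/mol. The margin is too narrow for some kinds of joining, though, whose correction is only about 15 kcal/mol.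

+18.7 kcal/mol is the median correction of 648 counted steps of this one class; four in five of them lie from +17.1 kcal/mol to +19.4 kcal/mol; this step's own correction lies inside that range.

To estimate the reaction energy in free energy of a further step of this class, add 18.7 kcal/mol to its electronic reaction energy and allow 1.6 kcal/mol, that range's farthest reach from its median; such a margin covers the correction alone and says nothing of how accurate either reaction energy is.

This step by the coarser rule: -7.1 kcal/mol, against -6.7 kcal/mol from the calculation, a gap of 0.4 kcal/mol, inside that rule's margin of 2.0 kcal/mol.

Worked with the class's median, -25.2 kcal/mol plus 18.7 kcal/mol comes to -6.5 kcal/mol, 0.2 kcal/mol from the computed -6.7 kcal/mol, inside the class's margin of 1.6 kcal/mol; the nearer estimate is the class's.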